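`C[N+:9](C)([O-:3])[CH2:4]/[CH:5]=[CH:2]/c1ccc(C#N)cc1>>C[N:9](C)[O:3][C@@H:2](c1ccc(C#N)cc1)[CH:5]=[CH2:4]`

`C[N+:9](C)([O-:3])[CH2:4]/[CH:5]=[CH:2]/c1ccncc1>>C[N:9](C)[O:3][C@H:2](c1ccncc1)[CH:5]=[CH2:4]`

The two reactions drawn here belong to one class: read from left to right, each is a [2,3]-Meisenheimer rearrangement of an allylic amine oxide.

Same in both: the reacting skeleton. N9 carries two methyl groups, the oxide oxygen O3 and the methylene carbon C4; N9 has the formal plus charge and O3 the formal minus charge. C4 is joined to C5, C5 is double-bonded to C2, and C2 carries one hydrogen and an aromatic ring. In both reactions, C2-O3 forms and C4-N9 breaks. C2-C5 drops to a single bond, and C5-C4 rises to a double bond. The nitrogen-oxygen bond stays in place as a single bond, and both methyl groups stay on the nitrogen.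

The one thing changed is the aromatic ring on C2, an atom that gains a bond. The 4-cyanophenyl member has a benzene ring with a cyano group para to the ring carbon bonded to C2. The 4-pyridyl member has a pyridine ring, bonded to C2 through the ring carbon para to the ring nitrogen. The cyano group and the ring nitrogen are each at that para position, out on the ring and away from the reacting atoms.

Products: each is a neutral molecule with no formal charges. Its dimethylamino nitrogen is bonded to O3, and O3 is bonded to C2. C2 now carries its hydrogen, its aromatic ring and a terminal vinyl group made of C5 and C4, and it is a stereocentre as drawn.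

No structure is optimised anew for either level: the geometries are those of B3LYP-D3(BJ)/def2-SVP; no lower barrier is named where the two lie within 1.0 kcal/mol; for either member a barrier is the height above the reactant at its lowest located minimum; the numbers compared are electronic energies in the gas phase.

For the 4-cyanophenyl member the barrier at B3LYP/def2-SVP is 11.1 kcal/mol, for the 4-pyridyl member it is 9.9 kcal/mol: the two lie 1.2 kcal/mol apart, and the 4-pyridyl member has the lower barrier.

At B3LYP-D3(BJ)/def2-SVP, the 4-cyanophenyl member has a barrier of 9.7 kcal/mol and the 4-pyridyl member one of 9.0 kcal/mol; with 0.7 kcal/mol between the two, the barriers are too close to call.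

Going from B3LYP/def2-SVP to B3LYP-D3(BJ)/def2-SVP, the barrier of the 4-cyanophenyl member moves by -1.4 kcal/mol, that of the 4-pyridyl member by -0.9 kcal/mol; taken as the 4-pyridyl member's barrier less the 4-cyanophenyl member's, the gap is -1.2 kcal/mol at B3LYP/def2-SVP and -0.7 kcal/mol at B3LYP-D3(BJ)/def2-SVP, a move of 0.5 kcal/mol.

With 40 pairs of 31 reactions of this class counted, a single barrier moves by a median of 0.9 kcal/mol, the gap of a pair by a median of 0.3 kcal/mol, signs left aside; eight of ten gaps keep within 0.5 kcal/mol; where the gap is called at B3LYP/def2-SVP, in 22 pairs, the order holds at B3LYP-D3(BJ)/def2-SVP in 17, turns in none and is too close to call in 5; this pair is among those counted.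

Turning to a further pair of the class, the gap at B3LYP-D3(BJ)/def2-SVP is usually found within 0.5 kcal/mol of the gap at B3LYP/def2-SVP; the barriers themselves move at least twice as far: 0.9 kcal/mol in the median against 0.3 kcal/mol; these numbers are on the change of level alone, not on how true either level is.

This pair's gap moves by 0.5 kcal/mol, within the 0.5 kcal/mol that eight of ten keep; the order of the two is called at B3LYP/def2-SVP and too close to call at B3LYP-D3(BJ)/def2-SVP.

How often such an estimate holds was counted on some computed cases of the class; for further cases it may hold less often.

B3LYP-D3(BJ)/def2-SVP puts the barriers too low: on the same geometries ωB97M-V/def2-TZVP gives 21.9 kcal/mol for the 4-cyanophenyl member and 20.3 kcal/mol for the 4-pyridyl member.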